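On the reactant side of `CN(C)[CH2:6][CH2:1][N+:8](C)(C)[O-:9]>>CN(C)[CH:6]=[CH2:1].C[N:8](C)[OH:9]`, a dimethylamino group sits on C6, and the neighbouring carbon C1 is bonded to N8, which carries a formal positive charge and is bonded to O9, which carries a formal negative charge. The step drawn here, read from left to right, is a Cope elimination.

What stands on each side? The left side is the single molecule `CN(C)[CH2:6][CH2:1][N+:8](C)(C)[O-:9]`, in which C6 and C1 are joined by a single bond. The right side holds two molecules: `[CH2:1]=[CH:6]N(C)C`, the alkene with the dimethylamino group on C6, and `C[N:8](C)[OH:9]`, the hydroxylamine that contains N8 and O9.

Which bonds are new and which are gone? The H6-O9 bond forms and the H6-C6 bond breaks: the hydrogen on C6 passes to O9. The C1-N8 bond breaks, and this separates the two product molecules. C6-C1 rises to a double bond.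

What becomes of the formal charges? N8 and O9 carry none on the product side.

In this class one molecule becomes two; geometries, harmonic frequencies and energies are all computed at B3LYP-D3(BJ)/def2-SVP in the gas phase; a reaction energy here is the product side's energy less the reactant side's, taken between the separate, relaxed molecules of the two sides. This step's reaction energy: 0.8 kcal/mol in electronic energy, -3.0 kcal/mol with zero-point energy; the correction is -3.8 kcal/mol. Every vibration keeps some energy even at absolute zero, its zero-point energy; two molecules made from one have fewer vibrations together than the one had. Class aside, over 8,144 computed steps in which one molecule becomes two, none larger than 24 non-hydrogen atoms, the correction has a median of -3.8 kcal/mol, and four in five lie between -5.0 kcal/mol and -2.4 kcal/mol; for a step whose class is not counted, that gives: electronic reaction energy less 3.8 kcal/mol, margin 1.4 kcal/mol. For the 66 steps counted in this class alone the correction has a median of -4.0 kcal/mol and spans -4.3 kcal/mol to -3.6 kcal/mol in four cases of five; this step lies inside that range. To estimate the reaction energy with zero-point energy of a further step of this class, take 4.0 kcal/mol off its electronic reaction energy and allow 0.4 kcal/mol, that range's farthest reach from its median; both margins are on the correction between the two kinds of energy, neither on the level's own error. On this step the rule by the count of molecules gives -3.0 kcal/mol, which is the computed value to the tenth. By the class's median, 0.8 kcal/mol less 4.0 kcal/mol, the estimate for this step is -3.2 kcal/mol: a gap of 0.2 kcal/mol to the computed -3.0 kcal/mol, inside the class's margin of 0.4 kcal/mol; here the coarser rule comes nearer.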